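The forecaster could see the structures, the bonds that change, the level and the medium, and it could see no number of the calculation. The reaction as drawn is `C[C@H:5]1[CH:9]=[C:4](C2CCCC2)[CH2:7][C:8](=O)[O:2]1>>C/[CH:5]=[CH:9]/[C:4](C1CCCC1)=[CH2:7].O=[C:8]=[O:2]`. The step drawn here, read from left to right, is a retro-hetero-Diels-Alder loss of carbon dioxide from a 3,6-dihydro-2-pyranone to a diene. The reactant is a six-membered ring that carries a methyl group and a cyclopentyl group. The methyl group stands on C5, the cyclopentyl group stands on C4, and the carbonyl carbon is C8. C7-C8 and C5-O2 break in the same step. C7-C4 rises to a double bond, C9-C5 rises to a double bond, O2-C8 rises to a double bond, and C4-C9 drops to a single bond. C8 and O2 end up in carbon dioxide, while C4, C5, C7 and C9 end up in the diene.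

The forecaster thought the oxygen of C5-O2 could accept developing negative charge. It expected heterolytic character to favour that bond, so that bond should stretch further than C7-C8. The breaking of C7-C8 would be less polar, and that bond was expected to lag. The forecaster reasoned that both bonds would be stretched beyond bonding distance at the transition state, and that the product bonds would be only partly formed. It concluded that the transition state would be central overall. The forecaster argued that the fragmentation of a stable ring would need substantial bond stretching before the saddle point. It inferred the height of the barrier from that stretching.

Throughout what comes next, energies are given in free energy (low modes after Grimme, 1 M) at ωB97M-V/def2-TZVP//B3LYP-D3(BJ)/def2-SVP in the gas phase, unless something else is named, and a barrier is counted from the minimum at the reactant end of the path. The climb to the saddle point is the opening quantity to settle. The calculation gives a barrier in free energy (low modes after Grimme, 1 M) above the minimum at the reactant end of the path at ωB97M-V/def2-TZVP//B3LYP-D3(BJ)/def2-SVP in the gas phase that comes to 35.6 kcal/mol. The blind forecast of 37.0 kcal/mol for the barrier in free energy (low modes after Grimme, 1 M) above the minimum at the reactant end of the path at ωB97M-V/def2-TZVP//B3LYP-D3(BJ)/def2-SVP in the gas phase was 1.4 kcal/mol too high, which counts as a hit. The step as a whole comes with a reaction energy in free energy (low modes after Grimme, 1 M) between the minima at the two ends of the path at ωB97M-V/def2-TZVP//B3LYP-D3(BJ)/def2-SVP in the gas phase that comes to -3.8 kcal/mol. The path runs in one stage, and its saddle point has a single imaginary frequency of 350i cm-1.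

The geometry of that saddle point is the next question, beginning with the bond to the carbonyl carbon. The path starts from a C7-C8 distance of 1.52 Å at the reactant end of the path and reaches a C7-C8 distance of 1.71 Å at the transition state. The forecast of 2.05 Å for C7-C8 was 0.34 Å too long. The other breaking bond starts from a C5-O2 distance of 1.44 Å at the reactant end of the path and arrives at a C5-O2 distance of 2.24 Å at the transition state. The forecast of 2.25 Å for C5-O2 was 0.01 Å too long, which counts as a hit.

For what follows, the bond orders are of Wiberg's kind, in the IAO basis and the charges are IAO charges, at B3LYP-D3(BJ)/def2-SVP. The two breaking bonds show a C7-C8 bond order of 0.68 at the transition state and a C5-O2 bond order of 0.24. Three further bonds stand at a C7-C4 bond order of 1.22, a C9-C5 bond order of 1.47 and an O2-C8 bond order of 1.49. One more bond has a C4-C9 bond order of 1.40. In terms of progress, C7-C8 has made 30% of its change in bond order, and C5-O2 has made 73% of its change in bond order. C7-C8 makes up 46% of the stretching of the two breaking bonds in the imaginary mode, and C5-O2 makes up 54% of the stretching of the two breaking bonds in the imaginary mode. Along the path C7-C8 lags behind C5-O2. On average the two breaking bonds stand at 51% of their change in bond order at the transition state, and the saddle point has a synchronicity of 0.57 at the transition state. The blind forecast that the transition state would be central holds: the saddle point is central.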